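Let us start from the drawing on the board: `c1csc([C:1]#[N+:4][O-:9])c1.C/[CH:6]=[CH:2]/Br>>C[C@H:6]1[C:1](c2cccs2)=[N:4][O:9][C@@H:2]1Br`. On the left partner, C1 carries a thiophene ring, joined through the ring carbon next to sulfur, and C1 is tied by a triple bond to N4, which in turn holds O9. N4 bears a formal plus charge and O9 a formal minus charge. On the right partner, C6 and C2 share a double bond; C6 carries a methyl group and C2 carries the bromine. Each of these two carbons also keeps its one hydrogen.

As drawn, from left to right, this step is a 1,3-dipolar cycloaddition of a nitrile oxide to an alkene.

C1-C6 and O9-C2 are the two bonds that form. C6-C2 drops to a single bond, and C1-N4 is drawn triple on the left and double on the right. The formal charges on N4 and O9 are gone in the drawn product. The thiophene ring stays on C1, the methyl group on C6 and the bromine on C2, so C2 ends up holding both the bromine and O9. In the product N4 stands between C1 and O9, and C6 stands between C1 and C2. The product as drawn holds a five-membered ring, with an oxygen and a nitrogen as neighbours in it.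

Two conventions go on the board now, and then we walk the path from the reactant end, taking each open matter where it comes up.

Unless the sentence names something else, read every energy as electronic energy at B3LYP-D3(BJ)/def2-SVP in the gas phase and every barrier as measured from the complex of the two partners. The bond orders are of Wiberg's kind, in the IAO basis.

Where does the transition state lie? The transition state lies at 30% of the stretch of the path in which the bonds change. At that spot our eyes go to C1-C6 and O9-C2: once 30% of the stretch of the path in which the bonds change lies behind, the electronic energy at B3LYP-D3(BJ)/def2-SVP in the gas phase has come to 19.1 kcal/mol above the complex of the two partners; C1-C6 measures 2.16 Å (bond order 0.32), O9-C2 measures 2.34 Å (0.22).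

How high is the barrier at each of our two levels? The calculation gives a 19.1 kcal/mol barrier above the complex of the two partners, in electronic energy at B3LYP-D3(BJ)/def2-SVP in the gas phase. Beside it stands a 21.1 kcal/mol barrier above the complex of the two partners, in electronic energy at ωB97M-V/def2-TZVP//B3LYP-D3(BJ)/def2-SVP in the gas phase.

How far have the bond changes come at that saddle point? Judged by how far the bond changes have come at the transition state, 27% on average (under 40% early, over 60% late), the transition state is early; the per cent of the stretch says where it lies on the way, which is another measure.

Do C1-C6 and O9-C2 change together, or one after the other? Along the path C1-C6 changes before O9-C2. Along the path the bonds change in one stage. Each of the two new bonds has its own mark on the path: C1-C6 is half changed at 40% of the stretch of the path in which the bonds change, and O9-C2 is half changed at 57% of that stretch.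

We look at C1-C6 and O9-C2 once again: once 97% of the stretch of the path in which the bonds change lies behind, the electronic energy at B3LYP-D3(BJ)/def2-SVP in the gas phase has come to 28.9 kcal/mol below the complex of the two partners; C1-C6 measures 1.55 Å (bond order 0.96), O9-C2 measures 1.55 Å (0.90).

From the point at 97% of that stretch the energy has 8.4 kcal/mol yet to fall to the minimum at the product end of the path. For the whole step the calculation finds a reaction energy that comes to -37.3 kcal/mol between the minima at the two ends of the path, in electronic energy at B3LYP-D3(BJ)/def2-SVP in the gas phase. This step's reaction energy is better taken from ωB97M-V/def2-TZVP, which on the same geometries gives -46.8 kcal/mol.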